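`[CH2:7]([N:2]([C:4](=[O:3])[c:1]1[cH:5]ccs1)[c:6]1ccccc1)c1cc2C=CC(Oc2cc1)(C)C`

A thiophene ring, a phenyl ring and a chromene bearing a pair of methyl groups beside its ring oxygen make up this molecule. The thiophene joins through C1 to the carbonyl carbon C4, and C4 is bonded to N2; N2 carries the phenyl ring through C6 and a methylene, C7, which links it to the benzene part of the chromene. The structure is `[CH2:7]([N:2]([C:4](=[O:3])[c:1]1[cH:5]ccs1)[c:6]1ccccc1)c1cc2C=CC(Oc2cc1)(C)C`. The moving part is the bond C4-N2, between the carbonyl carbon and the nitrogen. No bond forms or breaks: this is a rotation about the bond from carbon to nitrogen of an N-aryl amide. Around this bond, C4 holds O3 and the thiophene ring, while N2 holds the phenyl ring and the methylene. Behind both geometries and energies stands OrbMol v2 (a neural network potential).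

A forecaster was given the drawing, the kind of step and a note on the starting form, and no number. It reasoned that the lone pair of N2 was shared with the carbonyl and, in small measure, with the phenyl ring, which weakened the amide link compared with a dialkyl amide. It judged that the thienyl ring also donated into the carbonyl, easing the demand on nitrogen, and that the absence of any surrounding medium to support the polar form, together with relief of crowding at the twisted saddle, brought the barrier further down, below that of simple amides. It took the start, with C7 beside O3 and the phenyl ring stacked against the thienyl ring, as the customary arrangement of tertiary anilides, since this spared the oxygen's lone pairs contact with the phenyl pi cloud and let the methylene hydrogens touch the oxygen. The end, with the phenyl beside O3 and the methylene against the thienyl ring, it reckoned to cost a little energy. At the saddle it pictured the lone pair of N2 lying perpendicular to the carbonyl pi system, which left C4-N2 essentially a single bond and clearly longer than before.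

Numbers mean gas-phase electronic energy, measured from the first minimum, save where noted. The computation returns a saddle point 14.5 kcal/mol above the start in electronic energy and a barrier of 14.3 kcal/mol in free energy (298 K, one atmosphere, low modes after Grimme). One starting conformer underlies the barrier. On the barrier in electronic energy the forecaster named 14.0 kcal/mol, which is 0.5 kcal/mol too low. The end lies 5.5 kcal/mol above the start in electronic energy. For the end minus the start in electronic energy the guess was 2.0 kcal/mol, 3.5 kcal/mol too low. The end also faces a barrier of 9.0 kcal/mol in electronic energy for the way back. In free energy at 298 K, the end minus the start is 4.8 kcal/mol. OrbMol v2 imitates ωB97M-V/def2-TZVPD.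

The side of O3 is held by C7 before the turn and by C6 after the turn. The turn can be followed through the atoms on N2. Before the turn the torsion angle O3-C4-N2-C7 is about 0°, at the saddle point 70°, after the turn about 155°. The dihedral angle O3-C4-N2-C6 is about -160° before the turn, -67° in the transition structure and about -5° after the turn. At the saddle point both groups on N2 lean toward O3, one on each face of the carbonyl plane. C4-N2 is 1.44 Å at the transition state, against 1.37 Å before the turn and 1.38 Å after the turn. The forecast of 1.44 Å for the axis at the saddle point met the computed value. At the saddle point the angle sum at N2 comes to about 345°; it is 356° before the turn and 356° after the turn. C4-O3 stands at 1.21 Å at the saddle, against 1.22 Å before the turn and 1.22 Å after the turn. The thiophene ring, bonded to C4 through C1, is the next place to look. C4-C1 reads 1.47 Å in the transition state, against 1.49 Å before the turn and 1.49 Å after the turn. The tilt about C4-C1, counted from flat, reads about 0° in the transition state, against about 20° before the turn and about 40° after the turn. A turn about C4-C1 comes with the motion. Only one of the two ways over the top was computed.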